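`CO[B:7](OC)[CH2:1]/[CH:2]=[CH:4]/C.FC[CH:3]=[O:5]`

Let us read the board before we think about energies. B7 carries two methoxy groups and is tied to the chain through C1. C2 and C4 hold the double bond, and C4 carries a methyl group. Across from them, the aldehyde carbon C3 carries a fluoromethyl group and is doubly bonded to O5. The whole step, as we draw it, is `CO[B:7](OC)[CH2:1]/[CH:2]=[CH:4]/C.FC[CH:3]=[O:5]>>CO[B:7](OC)[O:5][C@H:3](CF)[C@H:4](C)[CH:2]=[CH2:1]`.

As drawn, from left to right, this step is an allylboration of an aldehyde.

We read the changes off the drawing: C4-C3 forms, B7-O5 forms and C1-B7 breaks, while C2-C1 rises to a double bond, C4-C2 drops to a single bond and O5-C3 drops to a single bond. At the transition state the reacting atoms form a ring of six atoms, in a boat shape.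

How high should that climb be? The forecaster reasoned that the two alkoxy groups make boron a weak acceptor. It thought the fluoromethyl group should make C3 easier to attack. The methyl group on C4 was expected to add some cost at the forming bond. The forecaster argued that the boat should lie above the chair. And where should the step end? The forecaster reasoned that giving up a carbon-boron bond and a carbonyl pi bond for a strong boron-oxygen bond and a carbon-carbon sigma bond should be strongly favorable. The product should then lie well below the separated reactants.

Now we need energies. What follows is electronic energy at ωB97M-V/def2-TZVP on geometries from B3LYP-D3(BJ)/def2-SVP in the gas phase wherever nothing else is named, with each barrier counted from the separated molecules.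

The climb to the saddle point comes out as an 11.6 kcal/mol barrier in electronic energy above the separated molecules at ωB97M-V/def2-TZVP//B3LYP-D3(BJ)/def2-SVP in the gas phase. The blind forecast of 18.0 kcal/mol for the barrier in electronic energy above the separated molecules at ωB97M-V/def2-TZVP//B3LYP-D3(BJ)/def2-SVP in the gas phase was 6.4 kcal/mol too high.

Where else could we start the count? We move the zero, and the same saddle point carries a 16.9 kcal/mol barrier in electronic energy above the complex of the two partners at ωB97M-V/def2-TZVP//B3LYP-D3(BJ)/def2-SVP in the gas phase.

Next we keep the structures and vary the method. Keeping the structures of the saddle point and of the minima on both sides as B3LYP-D3(BJ)/def2-SVP gave them, the barrier in electronic energy above the separated molecules in the gas phase is 3.6 kcal/mol at B3LYP-D3(BJ)/def2-SVP, 9.1 kcal/mol at M06-2X/def2-TZVP, 14.5 kcal/mol at ωB97X-D/def2-TZVP and 11.6 kcal/mol at ωB97M-V/def2-TZVP. Taken one at a time, going from B3LYP-D3(BJ)/def2-SVP to M06-2X/def2-TZVP//B3LYP-D3(BJ)/def2-SVP, in electronic energy in the gas phase, raises the barrier, counted from the separated molecules, by 5.5 kcal/mol. Likewise, going from B3LYP-D3(BJ)/def2-SVP to ωB97X-D/def2-TZVP//B3LYP-D3(BJ)/def2-SVP, in electronic energy in the gas phase, raises the barrier, counted from the separated molecules, by 10.9 kcal/mol.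

The last question on the barrier is the medium around the molecules. Going from the gas phase to a conductor-like polarizable continuum model of acetonitrile at B3LYP-D3(BJ)/def2-SVP, in electronic energy, raises the barrier, counted from the separated molecules, by 1.2 kcal/mol, and going from the gas phase to the SMD (solvation model based on density) continuum model of acetonitrile at B3LYP-D3(BJ)/def2-SVP, in electronic energy, raises the barrier, counted from the separated molecules, by 1.5 kcal/mol. Going from the gas phase to a conductor-like polarizable continuum model of toluene at B3LYP-D3(BJ)/def2-SVP, in electronic energy, moves the barrier, counted from the separated molecules, by 0.7 kcal/mol, which counts as about the same, and going from the gas phase to the SMD (solvation model based on density) continuum model of toluene at B3LYP-D3(BJ)/def2-SVP, in electronic energy, raises the barrier, counted from the separated molecules, by 1.5 kcal/mol.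

Where does the step lead? The path ends with a reaction energy in electronic energy between the minima at the two ends of the path at ωB97M-V/def2-TZVP//B3LYP-D3(BJ)/def2-SVP in the gas phase that comes to -38.6 kcal/mol. The calculation also holds a reaction energy in electronic energy between the minima at the two ends of the path at B3LYP-D3(BJ)/def2-SVP in the gas phase that comes to -38.0 kcal/mol. We close on a reaction energy in electronic energy between the separate, relaxed molecules of the two sides at ωB97M-V/def2-TZVP//B3LYP-D3(BJ)/def2-SVP in the gas phase that comes to -45.6 kcal/mol. The blind forecast of -26.0 kcal/mol for the reaction energy in electronic energy between the separate, relaxed molecules of the two sides at ωB97M-V/def2-TZVP//B3LYP-D3(BJ)/def2-SVP in the gas phase was 19.6 kcal/mol too high.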